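Read the reactant `[H]/N=[C:1](/N)[NH:6][N:3]=[CH2:4]` as drawn. C1 is the central carbon of an amidine unit: it carries an imine-type nitrogen with one hydrogen, an amino group, and the nitrogen N6. N6 bears one hydrogen and is joined to N3, and N3 is doubly bonded to the methylene carbon C4.

What must change to reach `[H]/N=[C:1](/N)[N+:3](=[CH2:4])[NH-:6]`? C1-N3 forms and N6-C1 breaks. The link between the two nitrogens is kept, so the amidine carbon moves from one nitrogen to its neighbour. In the drawn product N3 has a formal positive charge and N6, still with its hydrogen, a formal negative one.

What would one expect from these structures alone? The forecaster reasoned that the lone pair on N3 should reach for C1 while N6 is still attached. It reasoned that N6 would let go only once this bridging contact was made. The forecaster concluded that the new bond would come ahead of the break and that the path would run in two stages. The forecaster argued that a product with separated charges and no surrounding medium should lie high above the neutral reactant. It reasoned that the transition state should therefore look like that product, so a late one was expected. The forecaster thought that the three-membered arrangement and the charge separation would make the climb costly for a step of one molecule.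

Two conventions are needed to follow the path. For the energies, what follows is electronic energy at B3LYP-D3(BJ)/def2-SVP in the gas phase wherever nothing else is named, with each barrier counted from the minimum at the reactant end of the path. For the bonds, charges are IAO charges and bond orders are Wiberg bond orders in the IAO basis.

Where is the top of the path, and where do C1, N3 and N6 stand there? In the calculation, at 67% of the stretch of the path in which the bonds change the electronic energy at B3LYP-D3(BJ)/def2-SVP in the gas phase is 72.8 kcal/mol above the minimum at the reactant end of the path, with C1-N3 at 1.78 Å (bond order 0.45), N6-C1 at 1.92 Å (0.36).

Where does this saddle point lie in the run of bond changes? The blind forecast that the transition state would be late does not hold: judged by how far the bond changes have come, the transition state is central.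

How high is the climb? The path itself shows a barrier in electronic energy above the minimum at the reactant end of the path at B3LYP-D3(BJ)/def2-SVP in the gas phase that comes to 72.8 kcal/mol. A single-point energy on the same geometries yields a barrier in electronic energy above the minimum at the reactant end of the path at ωB97M-V/def2-TZVP//B3LYP-D3(BJ)/def2-SVP in the gas phase that comes to 74.6 kcal/mol. Against the height, the blind forecast of 55.0 kcal/mol for the barrier in electronic energy above the minimum at the reactant end of the path at B3LYP-D3(BJ)/def2-SVP in the gas phase lies 17.8 kcal/mol under the calculated value.

Which of the two bonds moves first? N6-C1 is half changed at 58% of the stretch of the path in which the bonds change, and C1-N3 is half changed at 67% of that stretch. On the sequence, the blind forecast that C1-N3 would change before N6-C1 along the path has the numbers leaning against it: they put N6-C1 ahead, though not by enough on every measure for a firm call.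

Does the path pause on the way? The forecast that the path would run in two stages does not hold: the path has a single stage.

What is left to look at is the product end, where C1 sits on N3 and N6 has been released. There, at 97% of the stretch of the path in which the bonds change the electronic energy at B3LYP-D3(BJ)/def2-SVP in the gas phase is 48.8 kcal/mol above the minimum at the reactant end of the path, with C1-N3 at 1.58 Å (bond order 0.80), N6-C1 at 2.15 Å (0.04).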